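Let us put the step on the board and read it slowly: `CC[N+:4](=[CH2:8])[O-:3].CCOC(=O)C[C:7]#[CH:2]>>CCOC(=O)C[C:7]1=[CH:2][CH2:8][N:4](CC)[O:3]1`.

Look at the left side. N4 carries an ethyl group and a formal positive charge, and it has two other neighbours: O3, with a formal negative charge, and C8, a methylene end joined to N4 by a double bond. In the other molecule, C2 is the terminal carbon of the triple bond and carries one hydrogen. C7, at the other end of that triple bond, carries a methylene group, and that methylene leads on to the ethyl ester group.

The step drawn here, read from left to right, is a 1,3-dipolar cycloaddition of a nitrone to an alkyne.

On the right side we find two new bonds: C8-C2 forms and O3-C7 forms. C8-N4 drops to a single bond, and C2-C7 is a double bond in the product. The product holds a five-membered ring of C7, C2, C8, N4 and O3, with the ethyl group still on N4 and the ester side chain still on C7.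

The saddle point and the minima on both sides are optimised at B3LYP-D3(BJ)/def2-SVP, and at the saddle point the reacting atoms form a ring of five atoms. Every other level we have is a single point on those geometries. How high is the barrier at the geometry's own level? What does the dispersion term do to that number, and what happens to it at each of the other levels?

The setting, unless another is named: electronic energy, B3LYP-D3(BJ)/def2-SVP, the gas phase, with a barrier measured from the separated molecules.

We begin with the changes, taking the dispersion term on its own: at B3LYP-D3(BJ)/def2-SVP, in electronic energy, the D3(BJ) dispersion term lowers the barrier, counted from the separated molecules, by 7.6 kcal/mol. Now we take the next level in our row: in electronic energy in the gas phase, the change from B3LYP-D3(BJ)/def2-SVP to M06-2X/6-311+G(d,p)//B3LYP-D3(BJ)/def2-SVP raises the barrier, counted from the separated molecules, by 5.1 kcal/mol. The remaining level is the one we take up now: in electronic energy in the gas phase, the change from B3LYP-D3(BJ)/def2-SVP to ωB97X-D/def2-TZVP//B3LYP-D3(BJ)/def2-SVP raises the barrier, counted from the separated molecules, by 8.1 kcal/mol.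

And the barriers themselves, in the same order of levels? Set side by side on the board, the barrier in electronic energy above the separated molecules in the gas phase, always with the saddle point and the minima on both sides as optimised at B3LYP-D3(BJ)/def2-SVP, comes to 3.1 kcal/mol at B3LYP-D3(BJ)/def2-SVP, 10.7 kcal/mol at B3LYP/def2-SVP, 8.2 kcal/mol at M06-2X/6-311+G(d,p) and 11.2 kcal/mol at ωB97X-D/def2-TZVP.

Now the two ends of the path, the separated reactants and the ring product. What energy lies between them at each of these levels? The geometry's own level comes first, with a reaction energy that comes to -53.5 kcal/mol in electronic energy between the separate, relaxed molecules of the two sides at B3LYP-D3(BJ)/def2-SVP in the gas phase. Beside it we write a reaction energy that comes to -47.2 kcal/mol in electronic energy between the separate, relaxed molecules of the two sides at B3LYP/def2-SVP//B3LYP-D3(BJ)/def2-SVP in the gas phase. The next line on the board holds a reaction energy that comes to -52.6 kcal/mol in electronic energy between the separate, relaxed molecules of the two sides at M06-2X/6-311+G(d,p)//B3LYP-D3(BJ)/def2-SVP in the gas phase. The row closes with a reaction energy that comes to -51.6 kcal/mol in electronic energy between the separate, relaxed molecules of the two sides at ωB97X-D/def2-TZVP//B3LYP-D3(BJ)/def2-SVP in the gas phase.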